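Two reactants are drawn. In `C[S:9]Cc1cc(F)cc(F)c1` the sulfur atom S9 carries a methyl group and a benzyl group, and the ring of that benzyl group bears two fluorine atoms. In `C=C[CH2:8][Br:7]` the carbon C8 carries the bromine atom Br7 and stands next to a carbon-carbon double bond. The reaction as drawn is `C[S:9]Cc1cc(F)cc(F)c1.C=C[CH2:8][Br:7]>>C=C[CH2:8][S@+:9](C)Cc1cc(F)cc(F)c1.[Br-:7]`. As drawn, from left to right, this step is a bimolecular alkylation of a sulfide by an alkyl halide to a sulfonium salt. The bond S9-C8 forms and the bond C8-Br7 breaks. The drawn product has a formal positive charge on S9, and Br7 leaves as an anion.

The forecaster reasoned that S9 would attack C8 from the side opposite Br7. It expected the neighbouring double bond to delocalize the partial positive charge at C8. Bromide was expected to be a good leaving group, and the medium should screen the developing charges. The forecaster argued that the fluorinated ring would pull electron density mildly from S9 and dull its attack slightly. The benzyl arm was expected to hinder S9 a little, while the methyl group should leave it accessible. For the balance of the step, the forecaster reasoned that the medium would stabilise the ions enough for a downhill result. It expected the fluorinated benzyl group to make the cation slightly less stable, and that estimate was pulled toward zero.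

For the energies, barriers are counted from the separated molecules; unless something else is named they are given in electronic energy, in a conductor-like polarizable continuum model of acetonitrile, at ωB97M-V/def2-TZVP//B3LYP-D3(BJ)/ma-def2-SVP (with p functions on hydrogen); the geometries were optimised in that medium too. The calculation places the saddle point at a barrier of 15.2 kcal/mol in electronic energy above the separated molecules at ωB97M-V/def2-TZVP//B3LYP-D3(BJ)/ma-def2-SVP (with p functions on hydrogen) in a conductor-like polarizable continuum model of acetonitrile. Concerning this height, the blind forecast of 18.0 kcal/mol for the barrier in electronic energy above the separated molecules at ωB97M-V/def2-TZVP//B3LYP-D3(BJ)/ma-def2-SVP (with p functions on hydrogen) in a conductor-like polarizable continuum model of acetonitrile lies 2.8 kcal/mol over the calculated value.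

Zero-point energy is the vibrational energy that a molecule retains even in its lowest vibrational state. With this term included, the saddle point stands at a barrier of 15.5 kcal/mol in electronic energy with zero-point energy above the separated molecules at ωB97M-V/def2-TZVP//B3LYP-D3(BJ)/ma-def2-SVP (with p functions on hydrogen) in a conductor-like polarizable continuum model of acetonitrile. Going from electronic energy to electronic energy with zero-point energy at B3LYP-D3(BJ)/ma-def2-SVP (with p functions on hydrogen) in a conductor-like polarizable continuum model of acetonitrile moves the barrier, counted from the separated molecules, by 0.3 kcal/mol, which counts as about the same. Next comes a barrier of 15.7 kcal/mol in enthalpy above the separated molecules at ωB97M-V/def2-TZVP//B3LYP-D3(BJ)/ma-def2-SVP (with p functions on hydrogen) in a conductor-like polarizable continuum model of acetonitrile. Going from electronic energy to free energy (harmonic, 1 atm) at B3LYP-D3(BJ)/ma-def2-SVP (with p functions on hydrogen) in a conductor-like polarizable continuum model of acetonitrile raises the barrier, counted from the separated molecules, by 11.2 kcal/mol. The resulting figure is a barrier of 26.4 kcal/mol in free energy (harmonic, 1 atm) above the separated molecules at ωB97M-V/def2-TZVP//B3LYP-D3(BJ)/ma-def2-SVP (with p functions on hydrogen) in a conductor-like polarizable continuum model of acetonitrile. With the low modes treated after Grimme, the step shows a barrier of 28.2 kcal/mol in free energy (low modes after Grimme, 1 atm) above the separated molecules at ωB97M-V/def2-TZVP//B3LYP-D3(BJ)/ma-def2-SVP (with p functions on hydrogen) in a conductor-like polarizable continuum model of acetonitrile. A change of standard state brings the harmonic treatment to a barrier of 24.5 kcal/mol in free energy (harmonic, 1 M) above the separated molecules at ωB97M-V/def2-TZVP//B3LYP-D3(BJ)/ma-def2-SVP (with p functions on hydrogen) in a conductor-like polarizable continuum model of acetonitrile. In the Grimme treatment, that standard state yields a barrier of 26.3 kcal/mol in free energy (low modes after Grimme, 1 M) above the separated molecules at ωB97M-V/def2-TZVP//B3LYP-D3(BJ)/ma-def2-SVP (with p functions on hydrogen) in a conductor-like polarizable continuum model of acetonitrile.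

The step leads to the cation `C=CC[S@+](C)Cc1cc(F)cc(F)c1` and the anion `[Br-]`. The step has a reaction energy in electronic energy between the separate, relaxed molecules of the two sides at ωB97M-V/def2-TZVP//B3LYP-D3(BJ)/ma-def2-SVP (with p functions on hydrogen) in a conductor-like polarizable continuum model of acetonitrile that comes to -4.9 kcal/mol. The blind forecast of -5.0 kcal/mol for the reaction energy in electronic energy between the separate, relaxed molecules of the two sides at ωB97M-V/def2-TZVP//B3LYP-D3(BJ)/ma-def2-SVP (with p functions on hydrogen) in a conductor-like polarizable continuum model of acetonitrile lies 0.1 kcal/mol under the calculated value and counts as a hit. The path has a reaction energy in electronic energy between the minima at the two ends of the path at ωB97M-V/def2-TZVP//B3LYP-D3(BJ)/ma-def2-SVP (with p functions on hydrogen) in a conductor-like polarizable continuum model of acetonitrile that comes to -8.5 kcal/mol. The path also shows a reaction energy in electronic energy between the minima at the two ends of the path at B3LYP-D3(BJ)/ma-def2-SVP (with p functions on hydrogen) in a conductor-like polarizable continuum model of acetonitrile that comes to -8.8 kcal/mol.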